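I start at the reactant end, with two molecules side by side and the drawn reaction in front of me: `CC[C:2](C)=[N+:7]=[N-:4].FC(F)(F)OC[C:1]#[CH:8]>>CC[C@:2]1(C)[N:7]=[N:4][CH:8]=[C:1]1COC(F)(F)F`. I begin with the diazo compound, `CC[C:2](C)=[N+:7]=[N-:4]`. C2 carries a methyl group and an ethyl group. It is double-bonded to N7, and N7 is double-bonded to N4. N7 holds the positive formal charge and N4 the negative one. That chain of three atoms, C2, N7 and N4, is what I track on this side.

Next comes the other molecule, `FC(F)(F)OC[C:1]#[CH:8]`. C8 is the terminal carbon and holds one hydrogen. C1 carries a methylene group, and that methylene leads through an oxygen to the trifluoromethyl group. C1-C8 is the triple bond. On this side I track those two carbons.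

Now the other end of the arrow: `CC[C@:2]1(C)[N:7]=[N:4][CH:8]=[C:1]1COC(F)(F)F`. I read the ring off the drawing. It holds five atoms: C2, N7, N4, C8 and C1. So two bonds form, C2-C1 and N4-C8. C2-N7 drops to a single bond. The triple bond C1-C8 becomes a double bond. C2 ends with four different neighbours: the methyl group, the ethyl group, N7 and C1. My bookkeeping is set: two new bonds, five ring atoms.

The step drawn here, read from left to right, is a 1,3-dipolar cycloaddition of a diazo compound to an alkyne.

Now I walk the path, and I fix its terms. Charges are IAO charges and bond orders are Wiberg bond orders in the IAO basis. Here the level is B3LYP-D3(BJ)/def2-SVP in the gas phase, energies are told in electronic energy and a barrier is measured from the complex of the two partners, save where something else is named.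

I watch C2 and C1, and N4 and C8. At 24% of the stretch of the path in which the bonds change, the electronic energy at B3LYP-D3(BJ)/def2-SVP in the gas phase is 12.8 kcal/mol above the complex of the two partners, with C2-C1 at 2.44 Å (bond order 0.16), N4-C8 at 2.37 Å (0.18).

Where does the transition state lie? The transition state lies at 33% of the stretch of the path in which the bonds change.

How high is it? The climb to it comes to a 13.7 kcal/mol barrier at B3LYP-D3(BJ)/def2-SVP in the gas phase, in electronic energy, above the complex of the two partners. Beside that stands a 14.5 kcal/mol barrier at ωB97M-V/def2-TZVP//B3LYP-D3(BJ)/def2-SVP in the gas phase, in electronic energy, above the complex of the two partners.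

How far have the two forming bonds come at that point? At the transition state the two forming bonds stand, on average, at 25% of their change in bond order; under 40% counts as early and over 60% as late, so it is early; the per cent of the stretch measures something else, the place on the way.

Along the path the bonds change in one stage.

I turn to C2-C1 and N4-C8 once more. At 100% of the stretch of the path in which the bonds change, the electronic energy at B3LYP-D3(BJ)/def2-SVP in the gas phase is 41.8 kcal/mol below the complex of the two partners, with C2-C1 at 1.59 Å (bond order 0.95), N4-C8 at 1.52 Å (1.03). At 100% of that stretch the path is not yet at its end: the energy there lies 10.7 kcal/mol above the minimum at the product end of the path. The calculation gives a reaction energy of -52.5 kcal/mol at B3LYP-D3(BJ)/def2-SVP in the gas phase, in electronic energy, between the minima at the two ends of the path.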